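`COC(OC)[C:6]#[N+:7][CH-:8][C:3](C)=[C:2](C)[CH3:9]`

Let's start with what the left-hand structure puts on the board. C6, the nitrile carbon, carries a dimethoxymethyl group and is triple-bonded to N7, which has the formal positive charge. N7 is joined to C8, which carries one hydrogen and the formal negative charge. C8 is joined to C3, which bears a methyl group and is double-bonded to C2. C2 bears two methyl groups, and one of them, C9, holds H9.

Here is the whole step: `COC(OC)[C:6]#[N+:7][CH-:8][C:3](C)=[C:2](C)[CH3:9]>>COC(OC)/[CH:6]=[N:7]/[CH:8]=[C:3](/C)[C:2](C)=[CH2:9]`. As drawn, from left to right, this step is a [1,6] shift of hydrogen from a methyl group, cis to the dipole on the far carbon of the vinyl group, to the nitrile carbon of a C-vinyl nitrile ylide, giving a 2-azatriene. Reading across the drawing, H9-C9 breaks and H9-C6 forms. C9-C2 rises to a double bond, C3-C8 rises to a double bond, C2-C3 drops to a single bond, and C6-N7 drops from a triple to a double bond.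

What do we mean by the barrier of this step? How high is its saddle point, and what figure do we quote for each kind of energy?

We begin with the bare electronic energy. Energies are given in electronic energy at ωB97M-V/def2-TZVP//B3LYP-D3(BJ)/def2-SVP in the gas phase and a barrier is counted from the reactant at its lowest located minimum, unless something else is named. On that footing the step has a 15.9 kcal/mol barrier at ωB97M-V/def2-TZVP//B3LYP-D3(BJ)/def2-SVP in the gas phase, in electronic energy, above the reactant at its lowest located minimum. Zero-point energy comes next, and the step shows a 13.5 kcal/mol barrier at ωB97M-V/def2-TZVP//B3LYP-D3(BJ)/def2-SVP in the gas phase, in electronic energy with zero-point energy, above the reactant at its lowest located minimum. Enthalpy is the next kind on our board, and here the step carries a 12.8 kcal/mol barrier at ωB97M-V/def2-TZVP//B3LYP-D3(BJ)/def2-SVP in the gas phase, in enthalpy, above the reactant at its lowest located minimum.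

Now we come to free energy. The free energy of activation is the difference in Gibbs free energy between the transition state and the reactant, the quantity that enters the rate constant of transition state theory. For our step the calculation finds a 14.7 kcal/mol barrier at ωB97M-V/def2-TZVP//B3LYP-D3(BJ)/def2-SVP in the gas phase, in free energy (harmonic, 1 atm), above the reactant at its lowest located minimum. Treating the low modes after Grimme brings us to a 14.4 kcal/mol barrier at ωB97M-V/def2-TZVP//B3LYP-D3(BJ)/def2-SVP in the gas phase, in free energy (low modes after Grimme, 1 atm), above the reactant at its lowest located minimum.

The standard state is the last thing we vary. The harmonic treatment now stands at a 14.7 kcal/mol barrier at ωB97M-V/def2-TZVP//B3LYP-D3(BJ)/def2-SVP in the gas phase, in free energy (harmonic, 1 M), above the reactant at its lowest located minimum. The Grimme treatment stands at a 14.4 kcal/mol barrier at ωB97M-V/def2-TZVP//B3LYP-D3(BJ)/def2-SVP in the gas phase, in free energy (low modes after Grimme, 1 M), above the reactant at its lowest located minimum.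

Where does the step lead? The step ends with a reaction energy of -24.7 kcal/mol at ωB97M-V/def2-TZVP//B3LYP-D3(BJ)/def2-SVP in the gas phase, in electronic energy, between the minima at the two ends of the path. The calculation also returns a reaction energy of -19.7 kcal/mol at B3LYP-D3(BJ)/def2-SVP in the gas phase, in electronic energy, between the minima at the two ends of the path.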